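I start with what is drawn. One molecule is `C/[CH:7]=[N:8]/O`. Its carbon C7 bears a methyl group and a hydrogen, and its nitrogen N8 bears a hydroxyl group. The other molecule is `N/[CH:6]=[N:9]\N`. Its nitrogen N9 bears an amino group, and its carbon C6 bears a second amino group and a hydrogen. The product is `CC1N(N)C(N)N1O`, a ring of four atoms in which carbon and nitrogen alternate.

I list the bonds. C7-N9 forms. N8-C6 forms. C7-N8 drops to a single bond. C6-N9 drops to a single bond. The whole change, with labels, is `C/[CH:7]=[N:8]/O.N/[N:9]=[CH:6]\N>>C[CH:7]1[N:9](N)[CH:6](N)[N:8]1O`.

Now what one would expect from the drawing alone. The forecaster reasoned that the two amino groups make the second molecule the nucleophile, with the lone pair on N9 as its attacking point. It reasoned that the hydroxyl group on N8 pulls density out of the neighbouring double bond, so that C7 should be the electrophilic end. N9 was expected to attack C7 at the start. Positive charge should then build on the fragment around C6, and negative character should build on N8. N8 would then close onto C6. The forecaster pictured a single saddle point but a path in two stages, an addition and then a ring closure. The forecaster judged that the ring and the separation of charge would make the climb costly. It thought the transition state would be neither early nor late but central.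

Now I walk the path. I need conventions. For the energies, energies are given in electronic energy at B3LYP-D3(BJ)/def2-SVP in the gas phase, unless something else is named, and a barrier is counted from the complex of the two partners. For the bonds, by bond order is meant the Wiberg bond order in the IAO basis.

I look at the two new contacts near the start of the stretch. 25% into the stretch of the path in which the bonds change, the electronic energy at B3LYP-D3(BJ)/def2-SVP in the gas phase stands at 25.4 kcal/mol above the complex of the two partners; C7-N9 is 1.90 Å long (bond order 0.35), N8-C6 is 2.71 Å long (0.03).

How high does the energy get? At the top the calculation gives a barrier of 49.0 kcal/mol in electronic energy above the complex of the two partners at B3LYP-D3(BJ)/def2-SVP in the gas phase. A single-point refinement on the same geometry gives a barrier of 52.7 kcal/mol in electronic energy above the complex of the two partners at ωB97M-V/def2-TZVP//B3LYP-D3(BJ)/def2-SVP in the gas phase. On the height, the blind forecast of 33.0 kcal/mol for the barrier in electronic energy above the complex of the two partners at B3LYP-D3(BJ)/def2-SVP in the gas phase lies 16.0 kcal/mol under the calculated value.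

Where does that top lie? The transition state lies at 54% of the stretch of the path in which the bonds change. The blind forecast that the transition state would be central does not hold: judged by how far the bond changes have come, the transition state is late.

Next I look past the top, at the same two contacts. 75% into the stretch of the path in which the bonds change, the electronic energy at B3LYP-D3(BJ)/def2-SVP in the gas phase stands at 42.0 kcal/mol above the complex of the two partners; C7-N9 is 1.47 Å long (bond order 0.94), N8-C6 is 2.02 Å long (0.58).

Which bond goes when? I take the midpoints of the two changes. C7-N9 is half changed at 33% of the stretch of the path in which the bonds change, and N8-C6 is half changed at 62% of that stretch. Concerning the sequence, the blind forecast that C7-N9 would change before N8-C6 along the path holds: along the path C7-N9 changes before N8-C6.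

One question is left, the number of stages. As to the form of the path, the forecast that the path would run in two stages does not hold: the path runs in one stage.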